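`CC(C)[C:9]1=[C:8](C)[CH2:7]N(C)[CH2:6]1>>CC(C)[c:9]1[c:8](C)[cH:7]n(C)[cH:6]1.[H][H]`

`CN1[CH2:6][C:9](F)=[C:8](C)[CH2:7]1>>Cn1[cH:6][c:9](F)[c:8](C)[cH:7]1.[H][H]`

The pair shown is made of two reactions of a single class: from left to right as drawn, a loss of dihydrogen from a five-membered ring (a 1,4-elimination across the ring) each time.

Same in the isopropyl member and the fluoro member: a five-membered ring of four carbons and one nitrogen, with a methyl group on the nitrogen and a methyl group on C8. Left-hand side, each time: a single molecule, with C9-C8 as the one double bond of the ring and with C6 and C7, both methylene carbons, attached to the nitrogen. Right-hand side, each time: two molecules, a pyrrole ring and dihydrogen. Bond changes, told once for both: H6-H7 forms, and it is the bond of the dihydrogen. H6-C6 breaks and C7-H7 breaks. Drawn with alternating bonds, the right-hand ring has new double bonds at C6-C9 and C8-C7, and C9-C8 drops to a single bond. The one group changed stands on C9: an isopropyl group in the isopropyl member, a fluorine atom in the fluoro member. It stands on C9 on both sides. That is an atom whose two ring bonds C6-C9 and C9-C8 change, and it is next to C6, which loses H6. C7, which loses H7, is further off, with C8 lying between it and C9.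

Lower means further towards the negative; at 1.0 kcal/mol or less apart, two reaction energies are too close to call; the four reaction energies are electronic energies, computed for the gas phase; both reaction energies are defined alike: the difference between the separate, relaxed molecules of the two sides, with the left-hand side subtracted; at neither level is a structure relaxed again: reactants and products stand as optimised at B3LYP-D3(BJ)/def2-SVP. The isopropyl member has a reaction energy of 6.4 kcal/mol at M06-2X/def2-TZVP, the fluoro member one of 9.3 kcal/mol, so that the isopropyl member lies 2.9 kcal/mol lower. At ωB97M-V/def2-TZVP the reaction energy of the isopropyl member is 8.7 kcal/mol and that of the fluoro member 11.3 kcal/mol, so that the isopropyl member lies 2.6 kcal/mol lower. The difference, the fluoro member's reaction energy less the isopropyl member's, is itself a reaction energy: that of a formal exchange, the fluoro member's reaction run forwards and the isopropyl member's run backwards. The isopropyl member's reaction energy shifts by +2.3 kcal/mol between M06-2X/def2-TZVP and ωB97M-V/def2-TZVP; the fluoro member's shifts by +2.0 kcal/mol; the difference was +2.9 kcal/mol and becomes +2.6 kcal/mol: a change of 0.3 kcal/mol. From 178 reactions of this class 213 pairs were formed and counted: a reaction energy shifts by 1.3 kcal/mol in the median, a difference by 0.1 kcal/mol (sizes only); eight in ten differences change by 0.2 kcal/mol at most; of 90 pairs with a lower member at M06-2X/def2-TZVP, that member is still the lower at ωB97M-V/def2-TZVP in 87, the other one in none, and the call is too close in 3; that count includes this pair. On a further pair from this class, the difference at M06-2X/def2-TZVP serves as the estimate at ωB97M-V/def2-TZVP, to within 0.2 kcal/mol eight times out of ten; in 87 of the 90 ranked pairs the lower member stays the same; for a single reaction energy the median shift is 1.3 kcal/mol, two times the difference's 0.1 kcal/mol or more; the 0.2 kcal/mol reflects how the differences scatter, not how accurate either level is. Held against that rule, this pair's difference changes by 0.3 kcal/mol, outside the rule's 0.2 kcal/mol; at M06-2X/def2-TZVP as at ωB97M-V/def2-TZVP, the lower reaction energy belongs to the isopropyl member.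

How often such an estimate holds was counted on some computed cases of the class; for further cases it may hold less often.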